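`N[C@H:7]1[CH2:5][C@@H:4](N)[CH2:1]1`

Which of the bonds C7-C5, C4-C1, C7-C1 and C4-C5 break, which gain double-bond character in the step `N[C@H:7]1[CH2:5][C@@H:4](N)[CH2:1]1>>N[CH:7]=[CH2:1].N[CH:4]=[CH2:5]`, how high is its barrier, and what margin does a further step of its class need?

A class here gathers steps in which the same bonds change; in this step two carbon-carbon bonds break and two carbon-carbon single bonds become double bonds; its fellow members are steps that start from one molecule, from two public data sets, recomputed here.

Of a structure only the changing bonds, and which of them have an atom in common, decide on membership; 10 non-hydrogen atoms is the largest member's size.

The reactant is one molecule, a cyclobutane with two amino groups on its ring of four carbon atoms. C7 is joined to C5 and C1, and C4 is joined to the same two atoms, so the two amino-bearing carbons stand opposite each other across the ring and share no bond. C7 carries an amino group and one hydrogen, C4 carries the same pair, and each is drawn as a stereocentre. C5 and C1 are methylene groups, each with two hydrogens. C7-C5 breaks and C4-C1 breaks; these two bonds lie opposite each other in the ring and have no atom in common. C7-C1 rises to a double bond and C4-C5 rises to a double bond; these two also lie opposite each other, and each shares one atom with each breaking bond. At the saddle point the reacting atoms form a ring of four atoms. Each of the two product molecules is ethenamine, in which C7 or C4 now bears an amino group, one hydrogen and a double bond to a methylene carbon.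

In this class one molecule passes through the saddle point; level, geometries and harmonic frequencies: B3LYP-D3(BJ)/def2-SVP; an ideal gas, 298.15 K, 1 atm; barriers count from the minimum at the reactant end of the path.

To the electronic barrier are added the changes in zero-point energy and thermal enthalpy and the entropy term, which is minus the temperature times the change in entropy.

In electronic energy the barrier is 70.7 kcal/mol, in free energy 65.9 kcal/mol: this step's correction comes to -4.8 kcal/mol.

Taken alone the entropy term amounts to -1.0 kcal/mol; with one molecule, translation is kept and rotation nearly so, and what changes is vibration.

In the 63 steps counted for this class the median correction is -3.3 kcal/mol, four in five from -5.0 kcal/mol to -1.7 kcal/mol; this step's correction lies inside that range.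

A margin of 1.7 kcal/mol around the electronic barrier less 3.3 kcal/mol took in at least four in five of these steps: keep it for a further step.

Checked on this step itself: 67.4 kcal/mol from the rule, 65.9 kcal/mol from the calculation, a distance of 1.5 kcal/mol, inside the margin. With the geometries unchanged, a better level, ωB97M-V/def2-TZVP, gives this step an electronic barrier of 78.8 kcal/mol.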